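The azide `N#CC[N:8]=[N+:3]=[N-:4]` and the alkene `CS(=O)(=O)[C:1](C)=[CH2:5]` can meet in two ways. In the azide, N8 carries the cyanomethyl group, N3 stands at the centre of the chain, and N4 is the terminal nitrogen. In the alkene, C1 carries the methyl group and the methylsulfonyl group, while C5 is the methylene end. Each pairing closes a ring of five atoms from N8, N3, N4, C1 and C5; the two pairings differ in which nitrogen goes to which carbon. The substituted carbon at terminal nitrogen path, `N#CC[N:8]=[N+:3]=[N-:4].CS(=O)(=O)[C:1](C)=[CH2:5]>>CS(=O)(=O)[C@:1]1(C)[N:4]=[N:3][N:8](CC#N)[CH2:5]1`, forms N8-C5 and N4-C1 and ends in `C[C@]1(S(C)(=O)=O)CN(CC#N)N=N1`. The substituted carbon at substituted nitrogen path, `N#CC[N:8]=[N+:3]=[N-:4].CS(=O)(=O)[C:1](C)=[CH2:5]>>CS(=O)(=O)[C@:1]1(C)[N:8](CC#N)[N:3]=[N:4][CH2:5]1`, forms N8-C1 and N4-C5 and ends in `C[C@:1]1(S(C)(=O)=O)[CH2:5][N:4]=[N:3][N:8]1CC#N`. In both, C1-C5 drops to a single bond, and N8-N3 drops to a single bond. The two products have the same atoms and the same ring size; they differ in the ring neighbours of C1 and C5. How long are the forming bonds at each transition state? How high is each barrier from the common starting point? What sets the two saddle points apart?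

The charges are IAO charges and the bond orders are of Wiberg's kind, in the IAO basis, at B3LYP-D3(BJ)/def2-SVP. Take the pair N8-C5 and N4-C1, the two bonds of the path that places C1 on the terminal nitrogen. For this pair, N4-C1 at the transition state of the substituted carbon at terminal nitrogen path, 2.22 Å, is longer than N8-C5, 2.09 Å. The rival path places C1 on N8 and C5 on N4, with the pair N8-C1 and N4-C5. For this pair, N4-C5 at the transition state of the substituted carbon at substituted nitrogen path, 2.07 Å, is shorter than N8-C1, 2.14 Å. As for where each saddle point stands between the two sides of the reaction, the transition state is early in both paths.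

How high do the two saddle points stand? The level is ωB97M-V/def2-TZVP//B3LYP-D3(BJ)/def2-SVP in the gas phase and the energies are given in electronic energy, unless something else is named; a barrier is counted from the separated molecules. In the calculation, from the substituted carbon at substituted nitrogen path to the substituted carbon at terminal nitrogen path the barrier in electronic energy above the separated molecules at ωB97M-V/def2-TZVP//B3LYP-D3(BJ)/def2-SVP in the gas phase goes up by 2.6 kcal/mol, from 14.5 kcal/mol to 17.1 kcal/mol. On these two barriers, the substituted carbon at substituted nitrogen path is favoured over the substituted carbon at terminal nitrogen path, of the paths computed.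

What do the end points add? For the two ring products, the reaction energy in electronic energy between the separate, relaxed molecules of the two sides at ωB97M-V/def2-TZVP//B3LYP-D3(BJ)/def2-SVP in the gas phase on the substituted carbon at substituted nitrogen path, -33.6 kcal/mol, and that on the substituted carbon at terminal nitrogen path, -33.5 kcal/mol, are about the same. Next come the atoms at the saddle points. For the two azide nitrogens that form new bonds, the two paths are about the same in the charge on N8 and the charge on N4, all at the transition state. The alkene carbons C1 and C5 are the next atoms to read. The optimised structures carry a charge of -0.22 e on C1 at the transition state of the substituted carbon at terminal nitrogen path and a charge of -0.24 e on C5. The same two atoms show a charge of -0.16 e on C1 at the transition state of the substituted carbon at substituted nitrogen path and a charge of -0.29 e on C5.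

How far does the gap between the paths hang on the method? The barrier in electronic energy above the separated molecules at B3LYP-D3(BJ)/def2-SVP in the gas phase on the substituted carbon at terminal nitrogen path, 10.1 kcal/mol, is higher than that on the substituted carbon at substituted nitrogen path, 5.7 kcal/mol.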